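`c1ccc([c:4]([NH:6][C:3](=[O:1])[c:7]2[cH:2]cc3c(c2)ccc(c3)O)c1)Br`

On one side of the moving bond, C3 holds the carbonyl oxygen O1 and reaches through C7 to a naphthalene ring with a hydroxyl group on its far ring. On the other side, N6 holds H6 and reaches through C4 to a benzene ring with a bromine on the ring carbon beside C4. Read C3-N6 as the bond that turns: `c1ccc([c:4]([NH:6][C:3](=[O:1])[c:7]2[cH:2]cc3c(c2)ccc(c3)O)c1)Br`

What happens here is a rotation around the bond from carbon to nitrogen of an N-aryl amide. The side of O1 is held by C4 in the starting form and by H6 in the final form. OrbMol v2 (a neural network potential) supplied both geometries and energies.

The forecaster, who saw the drawing, the kind of step and a note on the starting form and no number, took the start for the ordinary extended secondary amide, almost flat, with the bromine turned toward H6 in a weak contact that made it a deep minimum. Moving the bromophenyl ring to the naphthyl side, it reasoned, forced those large aryl groups together, twisted that ring out of the amide plane, cost its conjugation with N6 and lost the contact with bromine. Some face-to-face attraction between the stacked rings paid part of that bill, and H6 beside O1 cost little, so the forecaster placed the end moderately uphill. For the barrier it began from the price of breaking the overlap between the nitrogen lone pair and the carbonyl in a plain secondary amide. The ring on N6 competed for that lone pair and kept some of it at the saddle, and the naphthyl group on C3 eased the carbonyl's demand, which brought the figure down, while the contact in the start added a little back. It also pictured C3-N6 stretching at the saddle as the bond gave up its partial double character.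

Here is what the calculation found, starting with the energy. Energies are gas-phase electronic energy, measured from the first minimum. The amide makes a climb of 12.7 kcal/mol to the saddle point. One initial conformer lies behind the barrier. The guess for the barrier, 16.5 kcal/mol, ended up 3.8 kcal/mol too high. Counted from the start, the final form is 3.5 kcal/mol higher. The guess for end minus start, 5.0 kcal/mol, was 1.5 kcal/mol too high. The final form faces a barrier of 9.2 kcal/mol for the way back. OrbMol v2 was trained to match ωB97M-V with def2-TZVPD.

Now follow the shape along the path, beginning at the bond that turns. C3-N6 is 1.37 Å in the starting form, 1.45 Å at the top of the barrier and 1.38 Å in the final form. The guess for the axis at the transition state, 1.44 Å, came out 0.01 Å too short. The carbonyl takes part as well. In the starting form C3-O1 is 1.22 Å, at the top of the barrier 1.20 Å, in the final form 1.22 Å. Then look at the atoms around N6, read at each point of the path. In the starting form the sum of the three bond angles at N6 is 360°, at the top of the barrier about 340°, in the final form 359°. The torsion angle O1-C3-N6-H6 is about 170° in the starting form, 70° at the top of the barrier and about 10° in the final form. In the starting form the dihedral angle O1-C3-N6-C4 is about -5°, at the top of the barrier -63°, in the final form about -160°. At the top of the barrier both groups on N6 lean toward O1, one on each face of the carbonyl plane. Each ring on the amide carries its own motion. N6-C4 turns as well on the way. C3-C7 turns as well on the way. In the starting form the twist about C3-C7 (zero when flat) is about 25°, at the top of the barrier about 5°, in the final form about 35°. Only one of the two ways over the top was computed.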